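Four bonds are at stake in `CC[C:2](C)=[C:6]=O.BrC=[C:7]=[O:5]>>CC[C@@:2]1(C)[C:6](=O)[O:5]/[C:7]1=C\Br`: C2-C7 and C6-O5 form, while C2-C6 and C7-O5 each drop to a single bond. As drawn, from left to right, this step is a [2+2] cycloaddition of two ketenes to a 4-alkylidene beta-lactone (the diketene type). The ketene on the left, `CC[C:2](C)=[C:6]=O`, contributes its C2-C6 double bond. C2, the terminal carbon of that ketene, bears an ethyl group and a methyl group, and C6, its central carbon, carries an unlabelled oxygen atom through a double bond. The ketene on the right, `[O:5]=[C:7]=CBr`, contributes its C7-O5 double bond. Here C7 is the central carbon, and the carbon next to it bears one bromine atom and one hydrogen atom. The reacting atoms are C2 and C6 of the one molecule and C7 and O5 of the other. C2-C7 joins the terminal carbon of the left-hand ketene to the central carbon of the right-hand ketene, and C6-O5 joins the central carbon of the left-hand ketene to the oxygen of the right-hand ketene. The product, `CC[C@@:2]1(C)[C:6](=O)[O:5]/[C:7]1=C\Br`, holds a four-membered ring. Going round it, C2 is bonded to C6, C6 to O5, O5 to C7 and C7 back to C2. C2 now carries four carbon neighbours, namely the ethyl group, the methyl group, C6 and C7, and it is a stereocentre as drawn. C6 keeps its unlabelled oxygen as the carbonyl group of the ester and has O5 as its second oxygen. C7 keeps its double bond to the carbon bearing bromine, and that double bond now stands outside the ring, with one defined geometry as drawn. O5 has lost its double bond and links C6 to C7 through two single bonds. Of the four reacting atoms, C2 alone bears alkyl groups, and the bromine stands one atom beyond C7. The drawn structures show no bond breaking outright: every bond that changes here is either new or remains in place as a single bond. A bond's progress is the share made of its change in Wiberg bond order from end to end of the path; the energies, electronic, in the gas phase, at B3LYP-D3(BJ)/def2-SVP, count from the complex of the two partners. The barrier comes to 14.9 kcal/mol, the reaction energy to -31.5 kcal/mol. The saddle point in numbers: C2-C7 1.70 Å (bond order 0.66) and C6-O5 2.44 Å (bond order 0.11). 40%: so far, on the mean, the two forming bonds have come at the saddle point; over 251 steps of the class, computed alike, the median is 33%, and the middle eight tenths run from 26% to 44%: this step lies inside that span. These steps split at their median reaction energy, -30.8 kcal/mol: the more downhill half has its saddle points at a median of 28%, the other half at 39%: in this class the bonds have come less far at the saddle points of the more downhill steps; this step is of the more downhill half. From class to class: of the 87 classes computed alike, the third whose median reaction energies are the most downhill (-107.9 kcal/mol to -31.5 kcal/mol) has its classes' saddle points at a median of 27%, the middle third 39%, the third at the uphill end (-9.5 kcal/mol to +39.7 kcal/mol) 51%; this step's class, at -30.8 kcal/mol, is of the middle third; for related steps textbooks know this direction, the more downhill the earlier the saddle point, as the Hammond postulate. Over the steps of this step's class the bond in C2-C7's place is the further along at the saddle point in 97 of every 100, the one in C6-O5's place in 0; in 3 the two are level or no call can be made; in this step C2-C7 is the further along. On a next step of this step's class allow for 11 points to either side of the class's median: eight of ten or more of its steps lie within that; less far the more downhill that next step is.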